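In `C[C@H:5]1[CH:7]=[C:9](c2ccccc2F)[O:3]1>>C/[CH:5]=[CH:7]/[C:9](c1ccccc1F)=[O:3]` the bonds to track are these: O3-C5 breaks, O3-C9 rises to a double bond, C7-C5 rises to a double bond, and C9-C7 drops to a single bond. The left side is a four-membered ring holding one oxygen and three carbons. C5 carries the methyl group, C9 carries the fluorophenyl ring, and C7 carries a hydrogen. O3-C5 breaks and one open chain remains, with a ketone at C9 and a carbon-carbon double bond between C5 and C7. The step drawn here, read from left to right, is a four-electron ring opening of a 2H-oxete.

Note for later: one saddle point, several correct numbers. What I want to pin down is what "the barrier" of this step means when someone quotes it. How high does the saddle point stand above the reactant in electronic energy? Where does the number go as each term comes in? And what happens when the free energy changes its low-mode treatment or its standard state?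

Energies are given in electronic energy at ωB97M-V/def2-TZVP//B3LYP-D3(BJ)/def2-SVP in the gas phase, unless something else is named, and a barrier is counted from the reactant at its lowest located minimum. Starting from electronic energy, the calculation places the saddle point at a 25.8 kcal/mol barrier in electronic energy above the reactant at its lowest located minimum at ωB97M-V/def2-TZVP//B3LYP-D3(BJ)/def2-SVP in the gas phase. Zero-point energy is the next term on the ladder. With it in, the step has a 24.0 kcal/mol barrier in electronic energy with zero-point energy above the reactant at its lowest located minimum at ωB97M-V/def2-TZVP//B3LYP-D3(BJ)/def2-SVP in the gas phase. Enthalpy is the following rung, where the step shows a 24.1 kcal/mol barrier in enthalpy above the reactant at its lowest located minimum at ωB97M-V/def2-TZVP//B3LYP-D3(BJ)/def2-SVP in the gas phase. For the harmonic free energy I note a 23.5 kcal/mol barrier in free energy (harmonic, 1 atm) above the reactant at its lowest located minimum at ωB97M-V/def2-TZVP//B3LYP-D3(BJ)/def2-SVP in the gas phase. The low modes can be handled another way, and the treatment after Grimme gives a 23.7 kcal/mol barrier in free energy (low modes after Grimme, 1 atm) above the reactant at its lowest located minimum at ωB97M-V/def2-TZVP//B3LYP-D3(BJ)/def2-SVP in the gas phase. The shift can be quoted on its own as well: going from electronic energy to free energy (low modes after Grimme, 1 atm) at B3LYP-D3(BJ)/def2-SVP in the gas phase lowers the barrier, counted from the reactant at its lowest located minimum, by 2.2 kcal/mol.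

The standard state of a free energy is the reference the species are counted at: a fixed pressure for a gas, a fixed concentration for a dissolved species. On the molar reference, the harmonic treatment comes to a 23.5 kcal/mol barrier in free energy (harmonic, 1 M) above the reactant at its lowest located minimum at ωB97M-V/def2-TZVP//B3LYP-D3(BJ)/def2-SVP in the gas phase. With the low modes after Grimme, the molar reference gives a 23.7 kcal/mol barrier in free energy (low modes after Grimme, 1 M) above the reactant at its lowest located minimum at ωB97M-V/def2-TZVP//B3LYP-D3(BJ)/def2-SVP in the gas phase.

That leaves where the step leads, which is the open-chain ketone `C/C=C/C(=O)c1ccccc1F`. The step has a reaction energy in electronic energy between the minima at the two ends of the path at B3LYP-D3(BJ)/def2-SVP in the gas phase that comes to -25.1 kcal/mol. It also has a reaction energy in electronic energy between the minima at the two ends of the path at ωB97M-V/def2-TZVP//B3LYP-D3(BJ)/def2-SVP in the gas phase that comes to -20.9 kcal/mol.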